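Which groups sit at the reacting atoms of `C[O:7][C@@H:2](O)[C@@H:9](N)[O:6]C>>C[O:7][C@@H:9](N)[C@@H:2](O)[O:6]C`? C2 bears a hydroxyl group, a hydrogen and the methoxy group whose oxygen is O7; C9 bears an amino group, a hydrogen and the methoxy group whose oxygen is O6. Two carbon-oxygen bonds form and two carbon-oxygen bonds break: this step and the other members of its class, steps that start from one molecule, taken from two public data sets and computed anew, share this pattern of bonds. The class takes in which changing bonds share an atom and leaves out all else in a structure; in size the members go up to 9 non-hydrogen atoms.

What kind of molecule is the reactant? It is one open chain in which C2 and C9 are neighbours, joined by a single bond. It holds no ring, no double bond and no formal charge. C2 carries two oxygen atoms, and C9 carries one oxygen atom and one nitrogen atom.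

Which bonds change, and between which atoms? C2-O7 breaks, C9-O6 breaks, C2-O6 forms and C9-O7 forms, all in the same step. These four bonds run round C2, O6, C9 and O7, and at the saddle point the reacting atoms form a ring of four atoms.

What is new in the product? C2 now bears the methoxy group of O6 beside its hydroxyl group, and C9 now bears the methoxy group of O7 beside its amino group.

The geometries come from B3LYP-D3(BJ)/def2-SVP; the barriers, electronic energies in the gas phase, count from the minimum at the reactant end of the path. At B3LYP-D3(BJ)/def2-SVP this step's barrier is 70.9 kcal/mol, at ωB97M-V/def2-TZVP 75.7 kcal/mol: a move by +4.8 kcal/mol. In its class, 127 steps computed alike, the same change comes to +3.4 kcal/mol in the median and to between +0.9 kcal/mol and +5.3 kcal/mol in eight of ten: this step lies inside that span. For a next step of this class computed alike, add the class's median to its barrier at B3LYP-D3(BJ)/def2-SVP and allow 2.5 kcal/mol either way for the barrier at ωB97M-V/def2-TZVP: eight of ten or more of the counted steps lay inside. This step's own barriers, 70.9 kcal/mol at B3LYP-D3(BJ)/def2-SVP and 75.7 kcal/mol at ωB97M-V/def2-TZVP, differ by 4.8 kcal/mol; with the median added the sum reads 74.3 kcal/mol and misses by 1.4 kcal/mol: within the allowance. This step is itself among the 127 steps counted.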